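`C[Si](C)(C)[C:3]1=[CH:6][CH2:1]O[CH2:4]1`

Three bonds to keep an eye on, H1-H4 to make, H1-C1 and C4-H4 to break: `C[Si](C)(C)[C:3]1=[CH:6][CH2:1]O[CH2:4]1>>C[Si](C)(C)[c:3]1[cH:6][cH:1]o[cH:4]1.[H][H]`.

The step drawn here, read from left to right, is a loss of dihydrogen from a five-membered ring (a 1,4-elimination across the ring).

On the left is a dihydrofuran, a five-membered ring of the oxygen, C1, C6, C3 and C4, with its one double bond at C6-C3. A trimethylsilyl group is attached to C3, and C6 carries one hydrogen. C1 and C4 are the two ring carbons bonded to the oxygen. Each is a methylene carbon: C1 holds H1 and one further hydrogen, C4 holds H4 and one further hydrogen. C1 has C6 as its carbon neighbour, and C4 has the silyl-bearing C3. On the right are two molecules: the furan with the trimethylsilyl group on C3, and dihydrogen, made up of H1 and H4. In the Kekulé drawing of the furan, C1-C6 and C3-C4 each rise to a double bond and C6-C3 drops to a single bond.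

Only the level of the energy changes: the geometries are those of B3LYP-D3(BJ)/def2-SVP; a reaction energy is the difference between the separate, relaxed molecules of the two sides; the comparison is of electronic energies in the gas phase. At B3LYP/def2-SVP this step's reaction energy is 10.2 kcal/mol; at B3LYP-D3(BJ)/def2-SVP it is 11.8 kcal/mol, a shift of +1.6 kcal/mol. Within the class, over 210 counted steps, the median shift is +1.7 kcal/mol, with eight of ten between +1.4 kcal/mol and +2.1 kcal/mol; this step, one of those counted, lies inside that span. For a further step in this class, its reaction energy at B3LYP/def2-SVP plus 1.7 kcal/mol stands for the one at B3LYP-D3(BJ)/def2-SVP; the margin is 0.4 kcal/mol (how far the span above reaches from its median); it is the shift's spread that the margin measures: how near either level comes to the true value is another matter. This step by the rule: 10.2 kcal/mol plus 1.7 kcal/mol comes to 11.9 kcal/mol, where B3LYP-D3(BJ)/def2-SVP gives 11.8 kcal/mol, a gap of 0.1 kcal/mol, inside the margin.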